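The reaction `F[C:9]([CH:4]=[CH2:6])=[CH2:1].CC[CH:7]=[S:3]>>CC[C@@H:7]1[CH2:6][CH:4]=[C:9](F)[CH2:1][S:3]1` needs two new bonds, C6-C7 and C1-S3, and no bond comes apart entirely. C9-C1 drops to a single bond, C6-C4 drops to a single bond and C7-S3 drops to a single bond, while C4-C9 rises to a double bond. As drawn, from left to right, this step is a hetero-Diels-Alder reaction of a diene with a thiocarbonyl compound. Partner A is `[CH2:6]=[CH:4][C:9](=[CH2:1])F`, which bears C1, C4, C6 and C9, and partner B is `CC[CH:7]=[S:3]`, which bears S3 and C7.

What sits on the reacting atoms? Fluorine stands on C9, which takes part in neither new bond, and an ethyl group stands on C7, one end of the new bond C6-C7. The drawn product has a ring of six atoms: C7, C6, C4, C9, C1 and S3.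

How long are the two new bonds at the transition state? The optimised saddle point has 2.25 Å for C6-C7 and 2.59 Å for C1-S3 at the transition state. In the product, the same pairs of atoms show C6-C7 measuring 1.53 Å at the product end of the path and C1-S3 measuring 1.83 Å.

Bond orders are Wiberg bond orders in the IAO basis and charges are IAO charges, at B3LYP-D3(BJ)/def2-SVP. With that defined, how far has each new bond come? C6-C7 stands at 34% of its change in bond order at the transition state, and C1-S3 stands at 30% of its change in bond order. The bond order of C6-C7 at the transition state, 0.35, and that of C1-S3, 0.30, are about the same. The structure also carries a synchronicity of 0.93 at the transition state.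

Where does this structure lie between reactant and product, and does the path pause on the way? The transition state is early, and the path has a single stage.

Does charge pass between the two molecules on the way up, and in which direction? Partner A has given up 0.12 e of charge at the transition state, and partner B has taken up 0.12 e of charge at the transition state.

Now the energies. Unless something else is named, an energy here is a free energy (low modes after Grimme, 1 M) at ωB97M-V/def2-TZVP on geometries from B3LYP-D3(BJ)/def2-SVP in the gas phase and a barrier is counted from the separated molecules.

What does it cost to bend each partner into its shape at the saddle point? The electronic distortion energy of partner B at B3LYP-D3(BJ)/def2-SVP in the gas phase, 6.0 kcal/mol, is smaller than that of partner A, 13.8 kcal/mol. Set against that cost is an electronic interaction energy of -14.1 kcal/mol between the two distorted partners at the transition state at B3LYP-D3(BJ)/def2-SVP in the gas phase.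

How high is the step? The calculation gives a barrier of 25.0 kcal/mol above the separated molecules, in free energy (low modes after Grimme, 1 M) at ωB97M-V/def2-TZVP//B3LYP-D3(BJ)/def2-SVP in the gas phase.

And where does the step end, once the ring is closed and relaxed? It ends at a -26.3 kcal/mol reaction energy between the separate, relaxed molecules of the two sides, in free energy (low modes after Grimme, 1 M) at ωB97M-V/def2-TZVP//B3LYP-D3(BJ)/def2-SVP in the gas phase.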